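What sits on the reacting atoms of `[CH2:8]=[CH:7][O:9][CH2:3][C:6](=[CH2:4])c1ccccc1F`? C6 carries a fluorophenyl group, with the fluorine on the ring carbon next to the point of attachment. C6 has two carbon neighbours besides: the terminal methylene C4, joined to it by a double bond, and the methylene C3, joined to it by a single bond. C3 is bound to the ether oxygen O9, and O9 is bound to C7, which holds one hydrogen and is doubly bonded to the terminal methylene C8. Among the carbons of this chain, C6 alone bears a group other than hydrogen.

How is the reaction drawn? It reads `Fc1ccccc1[C:6]([CH2:3][O:9][CH:7]=[CH2:8])=[CH2:4]>>Fc1ccccc1[C:6](=[CH2:3])[CH2:4][CH2:8][CH:7]=[O:9]`.

Which bonds must change on the way across? The two terminal methylenes meet: C8-C4 forms. At the other side of the chain, O9-C3 breaks. The double bonds then stand in new places: C7-O9 rises to a double bond, C3-C6 rises to a double bond, C8-C7 drops to a single bond, and C6-C4 drops to a single bond.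

What comes out? The product is `[CH2:3]=[C:6]([CH2:4][CH2:8][CH:7]=[O:9])c1ccccc1F`, an aldehyde in which O9 is the carbonyl oxygen on C7. A chain runs from C7 through C8 and C4 to C6, and C6 keeps the fluorophenyl group and now carries C3 as its terminal methylene.

What shape do the reacting atoms take at the saddle point? There C3, C4, C6, C7, C8 and O9 form a ring of six atoms, and that ring is a boat. Each edge of this ring is one of the six bonds named above.

How high is the barrier to this reorganisation?

Energies are electronic, at B3LYP-D3(BJ)/def2-SVP; the barrier is counted from the minimum at the reactant end of the path; each number in a solvent rests on single points at the gas-phase geometries and is set against the gas phase; 0.5 kcal/mol or less counts as about the same.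

The calculation finds a barrier of 28.8 kcal/mol in the gas phase.

The conductor-like model lowers the barrier by 0.7 kcal/mol in acetonitrile and lowers it by 0.4 kcal/mol in toluene: the second counts as about the same as in the gas phase.

SMD lowers the barrier by 0.8 kcal/mol in acetonitrile and lowers it by 0.8 kcal/mol in toluene.

Which of the two continuum models is used, the conductor-like one or SMD, moves the barrier by no more than 0.5 kcal/mol for either solvent.

By charge is meant the IAO charge.

The labelled atoms are the methylene carbons C3, C4 and C8, the carbon C6 bearing the fluorophenyl group, the carbon C7 and the oxygen O9, and at them C8-C4 forms, O9-C3 breaks, C7-O9 rises to a double bond, C3-C6 rises to a double bond, C8-C7 drops to a single bond and C6-C4 drops to a single bond.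

At the transition state the labelled atoms bear 0.13 e more charge, signs aside, than at the reactant end of the path.

Take 100 steps computed alike whose labelled atoms bear over 0.10 e more charge, signs aside, at the transition state: acetonitrile in the conductor-like model lowers the barrier in 64 of them, leaves it about the same in 20 and raises it in 16; this step is among the 64 with the lower barrier; in SMD acetonitrile lowers this step's barrier.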